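`O=c1o[cH:5][cH:1][cH:9][c:6]1F.COc1ccc([C:3]#[CH:4])cc1>>COc1ccc([C:3]2=[CH:4][C@H:5]3OC(=O)[C@:6]2(F)[CH:9]=[CH:1]3)cc1`

`O=c1o[cH:5][cH:1][cH:9][c:6]1F.[CH:3]#[CH:4]>>O=C1O[C@H:5]2[CH:1]=[CH:9][C@:6]1(F)[CH:3]=[CH:4]2`

One class holds both reactions shown: taken from left to right as drawn, either one is a Diels-Alder reaction of a 2-pyrone with an alkyne.

The same pyrone stands on the left-hand side of the 4-methoxyphenyl member and of the hydrogen member: `O=c1o[cH:5][cH:1][cH:9][c:6]1F`, a six-membered ring of the ring oxygen, the carbonyl carbon, C6, C9, C1 and C5, with fluorine on C6 and the ring oxygen on C5. The other molecule on the left is an alkyne with the triple bond C3-C4: `COc1ccc([C:3]#[CH:4])cc1` in the 4-methoxyphenyl member, `[CH:3]#[CH:4]` in the hydrogen member. On the right-hand side of each reaction stands one bicyclic molecule: `COc1ccc([C:3]2=[CH:4][C@H:5]3OC(=O)[C@:6]2(F)[CH:9]=[CH:1]3)cc1` in the 4-methoxyphenyl member, `O=C1O[C@H:5]2[CH:1]=[CH:9][C@:6]1(F)[CH:3]=[CH:4]2` in the hydrogen member. Two bonds are new on the right, C6-C3 and C5-C4, and C5 and C6 are the bridgeheads of the bicycle. No link between two atoms is gone. C3-C4 is drawn as a double bond on the right, C1-C5 and C6-C9 each drop to a single bond, and C9-C1 rises to a double bond. The one group changed from member to member stands on C3: the 4-methoxyphenyl group in the 4-methoxyphenyl member, a hydrogen atom in the hydrogen member. On both sides of the reaction it sits directly on C3, an atom whose bonds change. On the right-hand side, C3 is bonded to C6 and to C4, so the group stands next to both of these atoms.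

Neither the kind of energy nor the medium changes: each number is an electronic reaction energy in the gas phase; for both members the reaction energy is taken between the separate, relaxed molecules of the two sides, right-hand side less left-hand side; lower means further towards the negative; at 1.0 kcal/mol or less apart, two reaction energies are too close to call; the same structures, those optimised at B3LYP-D3(BJ)/def2-SVP, are used at both levels.

The 4-methoxyphenyl member's reaction energy at B3LYP/def2-SVP amounts to -28.5 kcal/mol, the hydrogen member's to -32.7 kcal/mol; the two differ by 4.2 kcal/mol, with the hydrogen member the lower.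

At B3LYP-D3(BJ)/def2-SVP, -37.5 kcal/mol is computed as the reaction energy of the 4-methoxyphenyl member, -38.7 kcal/mol as that of the hydrogen member; the hydrogen member's reaction energy is the lower of the two, by 1.2 kcal/mol.

Run the hydrogen member's reaction forwards and the 4-methoxyphenyl member's backwards, on paper: the energy of that exchange is the hydrogen member's reaction energy less the 4-methoxyphenyl member's.

The 4-methoxyphenyl member's reaction energy shifts by -9.0 kcal/mol between B3LYP/def2-SVP and B3LYP-D3(BJ)/def2-SVP; the hydrogen member's shifts by -6.0 kcal/mol: the difference goes from -4.2 kcal/mol to -1.2 kcal/mol, a change of 3.0 kcal/mol.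

For this class the count runs over 533 pairs, which draw on 315 reactions: 1.1 kcal/mol is the median size of a difference's change, 8.9 kcal/mol that of a reaction energy's shift; in eight pairs out of ten the change is 2.3 kcal/mol or less; ranking is possible at B3LYP/def2-SVP for 419 pairs: at B3LYP-D3(BJ)/def2-SVP the ranking comes out the same in 364, opposite in 4, too close to call in 51; this pair is part of that count.

If a further pair from the class is to be judged, the difference at B3LYP-D3(BJ)/def2-SVP can be put equal to the one at B3LYP/def2-SVP, a rule that is off by 2.3 kcal/mol or less eight times out of ten; the ranking is kept in 364 of 419 ranked pairs; single reaction energies are shifted at least twice as much, 8.9 kcal/mol against 1.1 kcal/mol in the median; whether either level is right in itself, these counts do not say.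

For this pair the rule is off by 3.0 kcal/mol, a miss outside the 2.3 kcal/mol that covers eight pairs in ten; the hydrogen member stays the lower member, at B3LYP/def2-SVP and at B3LYP-D3(BJ)/def2-SVP.

How often such an estimate holds was counted on some computed cases of the class; for further cases it may hold less often.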